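Take the groups around the reacting atoms in `C[C:2](=[O:3])[CH2:7][CH:6](C)[C-:4]=[NH2+:9]>>C[C:2]([O:3]/[C:4]([NH2:9])=[CH:6]/C)=[CH2:7]`. On the left, C2 carries a methyl group and a double bond to O3, and the methylene carbon C7 joins it to C6. C6 carries a methyl group and one hydrogen. Next to C6 stands C4, with a formal negative charge and a double bond to N9, and N9 carries two hydrogens and a formal positive charge. This open chain holds no ring.

What must change on the way to the right-hand side? C4-O3 is a new bond, and C6-C7 breaks. C4-N9 drops to a single bond, and so does C2-O3. C4-C6 rises to a double bond, and so does C2-C7. In the product, O3 bridges C2 and C4, C2 keeps its methyl group and ends in the methylene carbon C7, and C4 holds an amino group. The formal charges are gone. At the saddle point, five of the six labelled atoms form a ring, and a bond that changes lies outside it.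

Where do the structures come from? The saddle point and the minima on both sides were optimised at B3LYP-D3(BJ)/def2-SVP, and every other level here is a single point on those geometries. Three questions remain open. How high is the barrier at each level? What reaction energy does each level give? How far does each barrier stand from the one at the level of the optimisation?

Start with the barrier. The level is B3LYP-D3(BJ)/def2-SVP in the gas phase and the energies are given in electronic energy, unless something else is named; a barrier is counted from the minimum at the reactant end of the path. The calculation finds a 50.1 kcal/mol barrier in electronic energy above the minimum at the reactant end of the path at B3LYP-D3(BJ)/def2-SVP in the gas phase. With the dispersion term left out, the same geometries yield a 50.6 kcal/mol barrier in electronic energy above the minimum at the reactant end of the path at B3LYP/def2-SVP//B3LYP-D3(BJ)/def2-SVP in the gas phase. Two further levels remain, one functional after the other on a common basis set. The first of them assigns the step a 54.2 kcal/mol barrier in electronic energy above the minimum at the reactant end of the path at M06-2X/def2-TZVP//B3LYP-D3(BJ)/def2-SVP in the gas phase. The second assigns it a 54.5 kcal/mol barrier in electronic energy above the minimum at the reactant end of the path at ωB97M-V/def2-TZVP//B3LYP-D3(BJ)/def2-SVP in the gas phase.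

What separates the two ends of the path? The step has a reaction energy of -15.9 kcal/mol in electronic energy between the minima at the two ends of the path at B3LYP-D3(BJ)/def2-SVP in the gas phase. With the dispersion term left out, the same geometries yield a reaction energy of -16.7 kcal/mol in electronic energy between the minima at the two ends of the path at B3LYP/def2-SVP//B3LYP-D3(BJ)/def2-SVP in the gas phase. The two further levels assign a reaction energy of -16.6 kcal/mol in electronic energy between the minima at the two ends of the path at M06-2X/def2-TZVP//B3LYP-D3(BJ)/def2-SVP in the gas phase and a reaction energy of -12.5 kcal/mol in electronic energy between the minima at the two ends of the path at ωB97M-V/def2-TZVP//B3LYP-D3(BJ)/def2-SVP in the gas phase.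

How large is each shift of the barrier? Begin with the dispersion term. At B3LYP-D3(BJ)/def2-SVP, in electronic energy, the D3(BJ) dispersion term moves the barrier, counted from the minimum at the reactant end of the path, by 0.5 kcal/mol, which counts as about the same. Now the first of the two further levels. Set against B3LYP-D3(BJ)/def2-SVP, M06-2X/def2-TZVP//B3LYP-D3(BJ)/def2-SVP raises the barrier, counted from the minimum at the reactant end of the path, by 4.1 kcal/mol, both in electronic energy in the gas phase. Then the second. Set against B3LYP-D3(BJ)/def2-SVP, ωB97M-V/def2-TZVP//B3LYP-D3(BJ)/def2-SVP raises the barrier, counted from the minimum at the reactant end of the path, by 4.4 kcal/mol, both in electronic energy in the gas phase.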